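`FC(F)[C:7]#[N+:9][S-:1].COC[C:6](c1ncco1)=[O:5]>>COC[C@@:6]1(c2ncco2)[S:1][N:9]=[C:7](C(F)F)[O:5]1`

`N#CC[C:7]#[N+:9][S-:1].COC[C:6](c1ncco1)=[O:5]>>COC[C@:6]1(c2ncco2)[S:1][N:9]=[C:7](CC#N)[O:5]1`

Taken from left to right as drawn, each of the two reactions is a 1,3-dipolar cycloaddition of a nitrile sulfide to a carbonyl group.

The difluoromethyl member and the cyanomethyl member share one carbonyl partner: a ketone whose carbonyl carbon C6, double-bonded to O5, carries a methoxymethyl group and an oxazole ring, joined through the ring carbon between its nitrogen and oxygen. The other molecule on the left-hand side of each reaction is a nitrile sulfide, a chain of C7, N9 and S1 with a formal positive charge on N9 and a formal negative charge on S1. The right-hand side of each reaction is one molecule with a new five-membered ring of one oxygen, one sulfur, one nitrogen and two carbon atoms. That ring runs C6, S1, N9, C7, O5 and closes at C6. Two bonds form, C7-O5 and S1-C6. O5-C6 drops to a single bond, and C7-N9, triple on the left-hand side, is a double bond on the right-hand side. The formal charges are gone, and C6 bears four different substituents. The one group that is changed stands on C7, an atom whose bonds change: the difluoromethyl member has there a carbon with two fluorine atoms and one hydrogen atom, the cyanomethyl member a methylene carbon bearing a cyano group. The group stands directly on C7 on both sides, on the nitrile sulfide carbon at the left and on the ring carbon between N9 and O5 at the right.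

Reaction energies are ranked with their signs, the more negative being the lower, and not ranked at 1.0 kcal/mol or less apart; right-hand side less left-hand side, taken between the separate, relaxed molecules of the two sides: that is either member's reaction energy; the four numbers rest on the structures optimised in the gas phase; the four reaction energies are electronic energies, computed at B3LYP-D3(BJ)/def2-SVP. The difluoromethyl member has a reaction energy of -36.0 kcal/mol in the gas phase, the cyanomethyl member one of -37.9 kcal/mol; the two differ by 1.9 kcal/mol, with the cyanomethyl member the lower. For the reaction energy in a conductor-like polarizable continuum model of acetonitrile the calculation returns -32.2 kcal/mol for the difluoromethyl member and -31.5 kcal/mol for the cyanomethyl member; neither is named as the lower, since 0.7 kcal/mol is too close to call. Run the cyanomethyl member's reaction forwards and the difluoromethyl member's backwards, on paper: the energy of that exchange is the cyanomethyl member's reaction energy less the difluoromethyl member's. As the medium changes, the difluoromethyl member's reaction energy shifts by +3.8 kcal/mol, the cyanomethyl member's by +6.4 kcal/mol; with its sign, the difference is -1.9 kcal/mol before and +0.7 kcal/mol after the change, 2.6 kcal/mol apart. From 36 reactions of this class 38 pairs were formed and counted: 1.6 kcal/mol is the median size of a difference's change, 4.8 kcal/mol that of a reaction energy's shift; in eight pairs out of ten the change is 2.8 kcal/mol or less; a lower member is named in the gas phase in 31 pairs; in the conductor-like model of acetonitrile that member stays lower in 29, gives way in 1, and the call is too close in 1; this pair is one of the pairs counted for the class. Looking ahead to the next pair of this class, the difference in the conductor-like model of acetonitrile can be put equal to the one in the gas phase, a rule that is off by 2.8 kcal/mol or less eight times out of ten; in 29 of the 31 ranked pairs the lower member stays the same; one reaction energy alone shifts by 4.8 kcal/mol in the median, at least double the 1.6 kcal/mol of a difference; the counts compare one setting with the other and give no verdict on the continuum model. Held against that rule, this pair's difference changes by 2.6 kcal/mol, within the rule's 2.8 kcal/mol; in the gas phase the lower reaction energy belongs to the cyanomethyl member; in the conductor-like model of acetonitrile the call is too close.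

How often such an estimate holds was counted on some computed cases of the class; for further cases it may hold less often.

The gas-phase reaction energies are better taken from ωB97M-V/def2-TZVP, which on the same geometries gives -45.2 kcal/mol for the difluoromethyl member and -45.9 kcal/mol for the cyanomethyl member. By those values the two reaction energies are too close to rank. In acetonitrile, by the same solvent shifts as above, they become -41.4 kcal/mol for the difluoromethyl member and -39.5 kcal/mol for the cyanomethyl member, so there the difluoromethyl member has the lower reaction energy.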